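Of the bonds that have to be made and broken in the step `[H]/N=[CH:9]\[NH:4][N:3]=[C:5](N)N>>[H]/N=[CH:9]\[N:3]1[C:5](N)(N)[NH:4]1`, N4-C5 forms, C9-N3 forms and N4-C9 breaks. By its class are meant the steps of two public data sets, computed anew, that share its pattern of bonds formed, broken and changed in order between the same elements. The reactant is an open chain without a ring or a formal charge. At one end stands an imine nitrogen that bears a hydrogen atom and is doubly bonded to C9. C9 bears one hydrogen atom and is singly bonded to N4. N4 also bears one hydrogen atom and is singly bonded to N3. N3 bears no hydrogen atom and is doubly bonded to C5, and C5 carries two amino groups at the other end of the molecule.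

The four labelled atoms lie in a row: C9, N4, N3, C5. N3 and N4 stay bonded to one another, and the changes take place around that pair. C9, with its hydrogen atom and its imine group, exchanges N4-C9 for C9-N3 and so passes to the neighbouring nitrogen. N4 gains a partner in N4-C5, a new bond that reaches across N3 to the end of the row. C5-N3, drawn double in the reactant, drops to a single bond. The imine double bond at C9 and the two amino groups are drawn alike on both sides. At the saddle point the reacting atoms form a ring of four atoms.

New in the product is a three-membered ring of N3, N4 and C5, with the iminomethyl group on N3, one hydrogen atom on N4 and two amino groups on C5.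

The geometries come from B3LYP-D3(BJ)/def2-SVP; the barriers, electronic energies in the gas phase, count from the minimum at the reactant end of the path. At B3LYP/def2-SVP this step's barrier is 85.1 kcal/mol, at B3LYP-D3(BJ)/def2-SVP 84.8 kcal/mol: a move by -0.3 kcal/mol. That move has a median of -0.6 kcal/mol in its class (101 steps computed alike) and runs from -1.7 kcal/mol to +0.2 kcal/mol in eight of ten: this step lies inside that span. In eight of ten or more of these steps the class's median, added to the barrier at B3LYP/def2-SVP, gave the barrier at B3LYP-D3(BJ)/def2-SVP to within 1.1 kcal/mol: on a next step of the class computed alike allow for that much. On this step itself 85.1 kcal/mol with the median added gives 84.5 kcal/mol, 0.3 kcal/mol from the 84.8 kcal/mol at B3LYP-D3(BJ)/def2-SVP: within that allowance; taken as it is, the barrier at B3LYP/def2-SVP misses that at B3LYP-D3(BJ)/def2-SVP by 0.3 kcal/mol; this step is itself among the 101 steps counted.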